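Question: for `C=C[N:6]=[N+:4]=[N-:1].C[C:9](CO)=[CH2:2]>>C=C[N:6]1[N:4]=[N:1][CH2:2][C@@:9]1(C)CO`, how high is the barrier at each available level of theory, and how far does each single-point level lie from the level of the optimisation?

The bonds N6-C9 and N1-C2 have to be made, and no bond breaks as drawn. N6 is the azide nitrogen that bears the vinyl group, and N1 is the terminal nitrogen of the azide. C9 carries the methyl and hydroxymethyl groups, and C2 is the methylene end of the alkene. N6-N4 drops to a single bond, and so does C9-C2. N4, the middle nitrogen, stays between N6 and N1, so the product holds a ring of five atoms: N6, N4, N1, C2 and C9. The step drawn here, read from left to right, is a 1,3-dipolar cycloaddition of an azide to an alkene.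

At the saddle point the reacting atoms form a ring of five atoms. The saddle point and the minima on both sides were optimised at B3LYP-D3(BJ)/def2-SVP, and each other level is a single point on those structures. How high is the barrier at each level? What reaction energy does each level give? How far does each single point stand from the level of the optimisation?

Unless the sentence names something else, read every energy as electronic energy at B3LYP-D3(BJ)/def2-SVP in the gas phase and every barrier as measured from the separated molecules. The calculation assigns the step a 14.8 kcal/mol barrier at B3LYP-D3(BJ)/def2-SVP in the gas phase, in electronic energy, above the separated molecules. The first single point comes to an 18.6 kcal/mol barrier at B3LYP-D3(BJ)/def2-TZVP//B3LYP-D3(BJ)/def2-SVP in the gas phase, in electronic energy, above the separated molecules. The second yields a 19.0 kcal/mol barrier at M06-2X/6-31G(d)//B3LYP-D3(BJ)/def2-SVP in the gas phase, in electronic energy, above the separated molecules. The third arrives at a 20.3 kcal/mol barrier at ωB97X-D/6-311+G(d,p)//B3LYP-D3(BJ)/def2-SVP in the gas phase, in electronic energy, above the separated molecules.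

Now the ring product. The optimisation level assigns it a -31.0 kcal/mol reaction energy at B3LYP-D3(BJ)/def2-SVP in the gas phase, in electronic energy, between the separate, relaxed molecules of the two sides. The first single point comes to a -24.4 kcal/mol reaction energy at B3LYP-D3(BJ)/def2-TZVP//B3LYP-D3(BJ)/def2-SVP in the gas phase, in electronic energy, between the separate, relaxed molecules of the two sides. The second yields a -38.4 kcal/mol reaction energy at M06-2X/6-31G(d)//B3LYP-D3(BJ)/def2-SVP in the gas phase, in electronic energy, between the separate, relaxed molecules of the two sides. The third arrives at a -35.2 kcal/mol reaction energy at ωB97X-D/6-311+G(d,p)//B3LYP-D3(BJ)/def2-SVP in the gas phase, in electronic energy, between the separate, relaxed molecules of the two sides.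

That leaves the shifts of the barrier, taken in the same sequence. For the first single point, set against B3LYP-D3(BJ)/def2-SVP, B3LYP-D3(BJ)/def2-TZVP//B3LYP-D3(BJ)/def2-SVP raises the barrier, counted from the separated molecules, by 3.8 kcal/mol; both barriers are in electronic energy in the gas phase. For the second, set against B3LYP-D3(BJ)/def2-SVP, M06-2X/6-31G(d)//B3LYP-D3(BJ)/def2-SVP raises the barrier, counted from the separated molecules, by 4.2 kcal/mol; both barriers are in electronic energy in the gas phase. For the third, set against B3LYP-D3(BJ)/def2-SVP, ωB97X-D/6-311+G(d,p)//B3LYP-D3(BJ)/def2-SVP raises the barrier, counted from the separated molecules, by 5.5 kcal/mol; both barriers are in electronic energy in the gas phase.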